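I start with the drawing: `CO/[CH:9]=[CH:5]/[CH:4]=[CH2:2].CN(C)C(=O)[CH:6]=[CH2:8]>>CO[C@H:9]1[CH:5]=[CH:4][CH2:2][C@@H:6](C(=O)N(C)C)[CH2:8]1`. The methoxy group sits on C9, one end of the chain C9, C5, C4, C2. The other end, C2, is a bare methylene end. In the second partner the dimethylcarbamoyl group sits on C6, and C8 is a methylene end. C2-C6 forms and C9-C8 forms, so a six-membered ring closes. C4-C5 rises to a double bond. C2-C4 drops to a single bond. C5-C9 drops to a single bond. C6-C8 drops to a single bond.

As drawn, from left to right, this step is a Diels-Alder reaction.

The transition state I follow is endo.

Now the height of the climb. The forecaster reasoned that the methoxy group would narrow the gap to the second partner. It reasoned that the tertiary amide would be a weak acceptor because its nitrogen lone pair would damp the carbonyl. The forecaster thought that the diene would also have to reach a reactive conformation. It judged that the barrier should sit a little under that of an unactivated butadiene with ethylene.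

The energy of the whole step comes next. The forecaster reasoned that two pi bonds would become two sigma bonds in a new ring, so the step should be strongly exothermic. It thought that lost conjugation in both partners would trim that slightly.

I need a convention before any number. Unless something else is named, an energy here is an electronic energy at ωB97M-V/def2-TZVP on geometries from B3LYP-D3(BJ)/def2-SVP in the gas phase and a barrier is counted from the separated molecules.

The calculation gives a barrier of 18.5 kcal/mol in electronic energy above the separated molecules at ωB97M-V/def2-TZVP//B3LYP-D3(BJ)/def2-SVP in the gas phase. The blind forecast of 18.0 kcal/mol for the barrier in electronic energy above the separated molecules at ωB97M-V/def2-TZVP//B3LYP-D3(BJ)/def2-SVP in the gas phase turned out 0.5 kcal/mol too low, which counts as a hit.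

The partners also form a complex, and I treat that as a second starting point. Here the climb comes out as a barrier of 23.1 kcal/mol in electronic energy above the complex of the two partners at ωB97M-V/def2-TZVP//B3LYP-D3(BJ)/def2-SVP in the gas phase.

How far apart do the two zeros lie? Counted from the complex of the two partners the barrier in electronic energy at B3LYP-D3(BJ)/def2-SVP in the gas phase is 6.9 kcal/mol higher than counted from the separated molecules. Keep basis-set superposition in mind: with a double-zeta basis, partners that sit close use each other's basis functions, so the complex and the saddle point both come out a few kcal/mol too low relative to the separated molecules.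

Next I keep the geometries and swap the method. On the geometries optimised at B3LYP-D3(BJ)/def2-SVP, the saddle point's and those of the minima on both sides, the barrier in electronic energy above the separated molecules in the gas phase comes to 12.2 kcal/mol at B3LYP-D3(BJ)/def2-SVP, 10.2 kcal/mol at PBE0-D3(BJ)/def2-SVP, 13.4 kcal/mol at PBE0-D3(BJ)/def2-TZVP, 19.9 kcal/mol at ωB97X-D/def2-TZVP and 18.5 kcal/mol at ωB97M-V/def2-TZVP.

I take the shifts one at a time. First, going from B3LYP-D3(BJ)/def2-SVP to PBE0-D3(BJ)/def2-SVP//B3LYP-D3(BJ)/def2-SVP, in electronic energy in the gas phase, lowers the barrier, counted from the separated molecules, by 2.0 kcal/mol. Then, going from B3LYP-D3(BJ)/def2-SVP to PBE0-D3(BJ)/def2-TZVP//B3LYP-D3(BJ)/def2-SVP, in electronic energy in the gas phase, raises the barrier, counted from the separated molecules, by 1.2 kcal/mol. Last, going from B3LYP-D3(BJ)/def2-SVP to ωB97X-D/def2-TZVP//B3LYP-D3(BJ)/def2-SVP, in electronic energy in the gas phase, raises the barrier, counted from the separated molecules, by 7.7 kcal/mol.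

Where does the step lead? The path has a reaction energy of -27.8 kcal/mol in electronic energy between the minima at the two ends of the path at B3LYP-D3(BJ)/def2-SVP in the gas phase. It has a reaction energy of -31.9 kcal/mol in electronic energy between the minima at the two ends of the path at ωB97M-V/def2-TZVP//B3LYP-D3(BJ)/def2-SVP in the gas phase. The step has a reaction energy of -42.4 kcal/mol in electronic energy between the separate, relaxed molecules of the two sides at ωB97M-V/def2-TZVP//B3LYP-D3(BJ)/def2-SVP in the gas phase. The blind forecast of -38.0 kcal/mol for the reaction energy in electronic energy between the separate, relaxed molecules of the two sides at ωB97M-V/def2-TZVP//B3LYP-D3(BJ)/def2-SVP in the gas phase turned out 4.4 kcal/mol too high.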